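What can be read off the drawings before any energy is asked for? The dipole `[CH2:6]=[N+:2]=[N-:4]` has a methylene end, C6, a central nitrogen, N2, and a terminal nitrogen, N4. The alkene `C/[CH:1]=[CH:5]/B(OC)OC` carries the dimethoxyboryl group on C5 and a methyl group on C1, on opposite sides of the double bond. C6-C5 forms and N4-C1 forms, and a five-membered ring results, `COB(OC)[C@@H]1CN=N[C@H]1C`. In that ring the boryl carbon is joined to the methylene carbon, and the methyl-bearing carbon to the azo nitrogen.

How high should the climb be? The forecaster reasoned that the empty orbital on boron would be partly quenched by the two alkoxy oxygens, so that the alkene should be only mildly activated. It reasoned that the methyl group on C1 would push the barrier up a little. For the reaction energy, the forecaster argued that two new sigma bonds would be bought with pi bonds, and that the ring and the lost conjugation to boron should take a little back.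

A convention has to be fixed next: unless something else is named, an energy here is an electronic energy at ωB97M-V/def2-TZVP on geometries from B3LYP-D3(BJ)/def2-SVP in the gas phase, and a barrier is counted from the separated molecules. For the saddle point, a ring of five reacting atoms, the calculation gives a barrier in electronic energy above the separated molecules at ωB97M-V/def2-TZVP//B3LYP-D3(BJ)/def2-SVP in the gas phase that comes to 14.5 kcal/mol. On the climb, the blind forecast of 14.0 kcal/mol for the barrier in electronic energy above the separated molecules at ωB97M-V/def2-TZVP//B3LYP-D3(BJ)/def2-SVP in the gas phase came out 0.5 kcal/mol too low, which counts as a hit. Now the other side of the path. The blind forecast of -35.0 kcal/mol for the reaction energy in electronic energy between the separate, relaxed molecules of the two sides at ωB97M-V/def2-TZVP//B3LYP-D3(BJ)/def2-SVP in the gas phase came out 2.9 kcal/mol too high.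

From where else can one count? The two partners form a complex, and from there the same saddle point has a barrier in electronic energy above the complex of the two partners at ωB97M-V/def2-TZVP//B3LYP-D3(BJ)/def2-SVP in the gas phase that comes to 18.9 kcal/mol.

What do other levels say on the same geometries? Keeping the structures of the saddle point and of the minima on both sides as B3LYP-D3(BJ)/def2-SVP gave them, the barrier in electronic energy above the separated molecules in the gas phase is 11.2 kcal/mol at B3LYP-D3(BJ)/def2-SVP, 16.9 kcal/mol at B3LYP/6-31G(d), 12.1 kcal/mol at M06-2X/6-31G(d) and 14.5 kcal/mol at ωB97M-V/def2-TZVP. Against the geometry's own level, in electronic energy in the gas phase, the change from B3LYP-D3(BJ)/def2-SVP to B3LYP/6-31G(d)//B3LYP-D3(BJ)/def2-SVP raises the barrier, counted from the separated molecules, by 5.7 kcal/mol. Likewise, in electronic energy in the gas phase, the change from B3LYP-D3(BJ)/def2-SVP to M06-2X/6-31G(d)//B3LYP-D3(BJ)/def2-SVP moves the barrier, counted from the separated molecules, by 0.9 kcal/mol, which counts as about the same.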